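`OCC[C:4](=[O:5])[CH2:6][OH:9]`

The bonds of this step change in a ring of six reacting atoms at the saddle point, C4, O5, H9, O9, C6 and H6, in the reaction `OCC[C:4](=[O:5])[CH2:6][OH:9]>>OCC[C@H:4]([OH:5])[CH:6]=[O:9]`. In this step, as in every member of its class, a carbon-hydrogen bond forms, a hydrogen-oxygen bond forms, a carbon-hydrogen bond breaks, a hydrogen-oxygen bond breaks, a carbon-oxygen single bond becomes a double bond and a carbon-oxygen double bond becomes a single bond; the members are steps that start from one molecule, all from two public data sets and recomputed here. Of a structure only the changing bonds, and which of them have an atom in common, decide on membership; 10 non-hydrogen atoms is the largest member's size. The reactant is a ketone on a four-carbon chain with a hydroxyl group at each end of that chain. Its carbonyl carbon C4 bears O5 and two carbon neighbours: C6 and a two-carbon arm that ends in a hydroxyl group. C4 carries no hydrogen in the reactant. C6 is a methylene carbon, directly bonded to C4, and it bears H6, a second hydrogen and the hydroxyl oxygen O9, whose hydrogen is H9. C6-H6 breaks and C4-H6 forms. O9-H9 breaks and O5-H9 forms. C6-O9 rises to a double bond, and C4-O5 drops to a single bond. The product is an aldehyde: C6 and O9 are its carbonyl group, and the second hydrogen of C6 is the aldehyde hydrogen. C4 now bears four different groups, namely the former H6, the hydroxyl group of O5 and the former H9, C6 and the two-carbon arm, and is a stereocentre. B3LYP-D3(BJ)/def2-SVP, gas phase, for energies, geometries and harmonic frequencies alike; in this class one molecule passes through the saddle point, and both barriers count from the minimum at the reactant end of the path. Zero-point energy is what a molecule's vibrations keep at absolute zero; a barrier takes in its change from starting point to saddle point. The electronic barrier of this step, 43.8 kcal/mol, becomes 40.2 kcal/mol with zero-point energy: the correction amounts to -3.6 kcal/mol. Counted over 76 of the class's steps, the correction has a median of -4.2 kcal/mol; the middle four fifths reach from -5.1 kcal/mol to -3.3 kcal/mol; the step told here lies inside that range. Taking 4.2 kcal/mol off the electronic barrier of each of these steps gave the one with zero-point energy to within 0.9 kcal/mol in at least four cases in five: the margin to keep. Here: 39.6 kcal/mol with the median correction, 40.2 kcal/mol by the calculation: 0.6 kcal/mol apart, inside the margin.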